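The bond to be broken in `CO[C@@H:8]1[CH:1]=[C:3](C(F)(F)F)[O:6]1>>CO/[CH:8]=[CH:1]/[C:3](C(F)(F)F)=[O:6]` is O6-C8, and the bonds whose drawn order differs between the two sides are C1-C8, C3-C1 and O6-C3. As drawn, from left to right, this step is a four-electron ring opening of a 2H-oxete. The reactant, `CO[C@@H:8]1[CH:1]=[C:3](C(F)(F)F)[O:6]1`, is a four-membered ring of three carbon atoms and one oxygen atom, with one double bond inside the ring. The ring runs from O6 through C8 and C1 to C3 and closes back on O6. C8 is the saturated ring carbon and the stereocentre of the reactant; it carries a methoxy group and one hydrogen. C3 carries the trifluoromethyl group, and C1 carries one hydrogen. The product, `CO/[CH:8]=[CH:1]/[C:3](C(F)(F)F)=[O:6]`, is an open chain: a trifluoromethyl ketone with an alkene attached at its carbonyl carbon, C3. O6-C8 breaks, which opens the ring and leaves O6 bonded to C3 alone. O6-C3 rises to a double bond, and O6 is the ketone's oxygen on the product side. C3-C1 drops to a single bond. C1-C8 rises to a double bond. Every bond of the product joins two atoms already bonded in the reactant, and no bond between a new pair of atoms appears. The stereocentre at C8 is gone: C8 is an alkene carbon on the product side, and as drawn its methoxy group and C3 stand trans across C1-C8.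

For both reaction energies the reactant side's energy is taken off the product side's: a difference between the reactant and the product, each at its lowest located minimum; in this class one molecule becomes another; energies, geometries and harmonic frequencies alike come from B3LYP-D3(BJ)/def2-SVP, gas phase; free energies are for ideal gases at 298.15 K, each species at 1 atm. The correction of this step is -1.1 kcal/mol: its reaction energy is -32.5 kcal/mol in electronic energy and -33.6 kcal/mol in free energy. -1.5 kcal/mol is the entropy term by itself: with the count of molecules unchanged, translation carries over and rotation nearly so; the rest of the correction, +0.4 kcal/mol, is zero-point energy and thermal enthalpy. For the 14,077 computed steps of whatever class in which one molecule becomes another, the largest with 26 non-hydrogen atoms, the correction has a median of 0.0 kcal/mol, and four in five lie between -1.7 kcal/mol and +2.8 kcal/mol; so a step of no known class is estimated by its electronic reaction energy unchanged, with 2.8 kcal/mol as the margin. Counting this class alone, 319 steps give a median correction of -1.3 kcal/mol, four in five between -2.0 kcal/mol and -0.7 kcal/mol; the step told here stands inside that range. The class's rule gives a further step's reaction energy in free energy as its electronic reaction energy less 1.3 kcal/mol, give or take 0.7 kcal/mol (how far that range reaches from its median); it is the correction's spread that the margin measures: how accurate the reaction energy is at this level is another matter. This step by the coarser rule: -32.5 kcal/mol unchanged, against -33.6 kcal/mol from the calculation, a gap of 1.1 kcal/mol, inside that rule's margin of 2.8 kcal/mol. With the class's median instead, -32.5 kcal/mol less 1.3 kcal/mol makes -33.8 kcal/mol, 0.2 kcal/mol away from the computed -33.6 kcal/mol, inside the class's margin of 0.7 kcal/mol; the nearer estimate is the class's.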